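What has to be known first is what sits where. The step as drawn is `CO[c:6]1[cH:1][cH:2]o[cH:5]1.CC(=O)OC[CH:8]=[O:9]>>CO[C:6]1=[CH:1][C@@H:2]2O[C@H:5]1[C@H:8](COC(C)=O)[O:9]2`. In `CO[c:6]1[cH:1][cH:2]o[cH:5]1` the methoxy group stands on C6, and C6 is bonded to C5 and to C1. C5 and C2 each carry the ring oxygen and one hydrogen. In `CC(=O)OC[CH:8]=[O:9]` the aldehyde carbon C8 bears the acetoxymethyl group, and O9 is its carbonyl oxygen. The drawing demands two new bonds: C5-C8 forms and C2-O9 forms. C8-O9, C5-C6 and C1-C2 drop to single bonds and C6-C1 rises to a double bond. The step drawn here, read from left to right, is a hetero-Diels-Alder reaction of a diene with a heterodienophile.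

How hard should that be? The forecaster reasoned that the methoxy group on C6 would push electron density onto C5 and that this would lower the barrier. It argued that the ester group would activate the aldehyde only weakly through induction. It assumed no acid to coordinate O9. For the energy of the whole step the forecaster reasoned that two strong sigma bonds would be gained against one carbonyl pi bond and one furan pi bond. It expected the strong carbonyl pi bond and the bridged bicyclic product to limit the gain. It concluded that the step would run downhill.

Before any height can be quoted, its terms need fixing. The level is ωB97M-V/def2-TZVP//B3LYP-D3(BJ)/def2-SVP in the gas phase, the energies are given in electronic energy and a barrier is counted from the separated molecules, unless something else is named. In the calculation the saddle point is endo, with the acetoxymethyl group as reference, and its reacting atoms form a ring of six atoms. The calculation arrives at a barrier of 18.7 kcal/mol in electronic energy above the separated molecules at ωB97M-V/def2-TZVP//B3LYP-D3(BJ)/def2-SVP in the gas phase. The blind forecast of 23.0 kcal/mol for the barrier in electronic energy above the separated molecules at ωB97M-V/def2-TZVP//B3LYP-D3(BJ)/def2-SVP in the gas phase came out 4.3 kcal/mol too high.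

Does that height depend on the method, with the geometries held fixed? With the saddle point and the minima on both sides kept as optimised at B3LYP-D3(BJ)/def2-SVP, the barrier in electronic energy above the separated molecules in the gas phase comes to 15.6 kcal/mol at B3LYP-D3(BJ)/def2-SVP, 21.9 kcal/mol at B3LYP/6-31G(d), 19.9 kcal/mol at B3LYP-D3(BJ)/def2-TZVP, 18.7 kcal/mol at ωB97X-D/6-311+G(d,p) and 18.7 kcal/mol at ωB97M-V/def2-TZVP. How far does each level stand from the one that made the geometries? Going from B3LYP-D3(BJ)/def2-SVP to B3LYP/6-31G(d)//B3LYP-D3(BJ)/def2-SVP, in electronic energy in the gas phase, raises the barrier, counted from the separated molecules, by 6.3 kcal/mol. Keeping the functional, going from B3LYP-D3(BJ)/def2-SVP to B3LYP-D3(BJ)/def2-TZVP//B3LYP-D3(BJ)/def2-SVP, in electronic energy in the gas phase, raises the barrier, counted from the separated molecules, by 4.3 kcal/mol. Changing the functional as well, going from B3LYP-D3(BJ)/def2-SVP to ωB97X-D/6-311+G(d,p)//B3LYP-D3(BJ)/def2-SVP, in electronic energy in the gas phase, raises the barrier, counted from the separated molecules, by 3.1 kcal/mol.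

Does a surrounding continuum move the barrier? The barrier, counted from the separated molecules, rises by 2.6 kcal/mol on the way from the gas phase into a conductor-like polarizable continuum model of acetonitrile, at B3LYP-D3(BJ)/def2-SVP, in electronic energy. In the same solvent with the other model, the barrier, counted from the separated molecules, rises by 2.7 kcal/mol on the way from the gas phase into the SMD (solvation model based on density) continuum model of acetonitrile, at B3LYP-D3(BJ)/def2-SVP, in electronic energy. Turning to the other solvent, the barrier, counted from the separated molecules, rises by 1.4 kcal/mol on the way from the gas phase into a conductor-like polarizable continuum model of toluene, at B3LYP-D3(BJ)/def2-SVP, in electronic energy. With its other model, the barrier, counted from the separated molecules, rises by 1.6 kcal/mol on the way from the gas phase into the SMD (solvation model based on density) continuum model of toluene, at B3LYP-D3(BJ)/def2-SVP, in electronic energy.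

Where does the step lead? The step ends with a reaction energy that comes to -7.1 kcal/mol in electronic energy between the separate, relaxed molecules of the two sides at ωB97M-V/def2-TZVP//B3LYP-D3(BJ)/def2-SVP in the gas phase. The blind forecast of -8.0 kcal/mol for the reaction energy in electronic energy between the separate, relaxed molecules of the two sides at ωB97M-V/def2-TZVP//B3LYP-D3(BJ)/def2-SVP in the gas phase came out 0.9 kcal/mol too low, which counts as a hit. The path runs to a reaction energy that comes to 1.4 kcal/mol in electronic energy between the minima at the two ends of the path at ωB97M-V/def2-TZVP//B3LYP-D3(BJ)/def2-SVP in the gas phase. The geometry's own level yields a reaction energy that comes to 7.2 kcal/mol in electronic energy between the minima at the two ends of the path at B3LYP-D3(BJ)/def2-SVP in the gas phase.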